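Begin with the atoms as drawn: `C/[CH:8]=[CH:2]/[CH2:5][SiH2:6]c1ccco1>>C[C@@H:8]([CH:2]=[CH2:5])[SiH2:6]c1ccco1`. On the left, Si6 carries two hydrogens and a furan ring, bound through the ring carbon next to the oxygen, and it is bonded to the methylene carbon C5. C2 holds one hydrogen and stands between C5 and C8, and C8 bears a methyl group and one hydrogen. On the right, C8 carries four different groups: silicon, methyl, hydrogen and the new vinyl end. As drawn, from left to right, this step is a 1,3-silyl shift of an allylsilane. Reading both sides, Si6-C8 forms and Si6-C5 breaks. C5-C2 rises to a double bond, and C2-C8 drops to a single bond.

Before any figure for this step is trusted, what has to be known? How high is the saddle point, counted from where, and how much of the figure belongs to the method? A height needs its terms fixed, and here they are: the level is ωB97M-V/def2-TZVP//B3LYP-D3(BJ)/def2-SVP in the gas phase and the energies are given in electronic energy, unless something else is named; a barrier is counted from the reactant at its lowest located minimum. This step faces a barrier in electronic energy above the reactant at its lowest located minimum at ωB97M-V/def2-TZVP//B3LYP-D3(BJ)/def2-SVP in the gas phase that comes to 46.5 kcal/mol.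

From where else can the count begin? The path starts from a minimum of its own, and the step then shows a barrier in electronic energy above the minimum at the reactant end of the path at ωB97M-V/def2-TZVP//B3LYP-D3(BJ)/def2-SVP in the gas phase that comes to 45.5 kcal/mol.

What happens to the figure when the method changes and the structures stay as they are? With the saddle point and the minima on both sides kept as optimised at B3LYP-D3(BJ)/def2-SVP, the barrier in electronic energy above the reactant at its lowest located minimum in the gas phase comes to 49.0 kcal/mol at B3LYP-D3(BJ)/def2-SVP, 47.6 kcal/mol at B3LYP-D3(BJ)/def2-TZVP, 49.5 kcal/mol at ωB97X-D/def2-SVP, 47.4 kcal/mol at ωB97X-D/def2-TZVP and 46.5 kcal/mol at ωB97M-V/def2-TZVP. Each change away from the level of the geometry can be checked singly. In electronic energy in the gas phase, the change from B3LYP-D3(BJ)/def2-SVP to B3LYP-D3(BJ)/def2-TZVP//B3LYP-D3(BJ)/def2-SVP lowers the barrier, counted from the reactant at its lowest located minimum, by 1.4 kcal/mol. In electronic energy in the gas phase, the change from B3LYP-D3(BJ)/def2-SVP to ωB97X-D/def2-SVP//B3LYP-D3(BJ)/def2-SVP moves the barrier, counted from the reactant at its lowest located minimum, by 0.5 kcal/mol, which counts as about the same. In electronic energy in the gas phase, the change from B3LYP-D3(BJ)/def2-SVP to ωB97X-D/def2-TZVP//B3LYP-D3(BJ)/def2-SVP lowers the barrier, counted from the reactant at its lowest located minimum, by 1.6 kcal/mol.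

One question remains: does a surrounding continuum move the barrier? Two continuum models of each of two solvents test it. Going from the gas phase to a conductor-like polarizable continuum model of acetonitrile at B3LYP-D3(BJ)/def2-SVP, in electronic energy, moves the barrier, counted from the reactant at its lowest located minimum, by 0.7 kcal/mol, which counts as about the same. Going from the gas phase to the SMD (solvation model based on density) continuum model of acetonitrile at B3LYP-D3(BJ)/def2-SVP, in electronic energy, moves the barrier, counted from the reactant at its lowest located minimum, by 0.4 kcal/mol, which counts as about the same. The second solvent gets the same test. Going from the gas phase to a conductor-like polarizable continuum model of toluene at B3LYP-D3(BJ)/def2-SVP, in electronic energy, moves the barrier, counted from the reactant at its lowest located minimum, by 0.4 kcal/mol, which counts as about the same. Going from the gas phase to the SMD (solvation model based on density) continuum model of toluene at B3LYP-D3(BJ)/def2-SVP, in electronic energy, moves the barrier, counted from the reactant at its lowest located minimum, by 0.1 kcal/mol, which counts as about the same.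

Where does the step lead? The path closes with a reaction energy in electronic energy between the minima at the two ends of the path at B3LYP-D3(BJ)/def2-SVP in the gas phase that comes to 2.6 kcal/mol. It also shows a reaction energy in electronic energy between the minima at the two ends of the path at ωB97M-V/def2-TZVP//B3LYP-D3(BJ)/def2-SVP in the gas phase that comes to 2.4 kcal/mol.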